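`C[CH:4]([OH:7])[CH2:9][O:6]O`

Let us put the two structures side by side on the board and begin where the forecaster began. The forecaster thought of this as a swap of two oxygen substituents across one carbon-carbon bond. It reasoned that both oxygens would have to bridge the two carbons at once, each shared between C4 and C9. The forecaster pictured the two carbons as flattened there, with some positive character. It judged that the methyl group on C4 would give only slight help against the cost of loosening two carbon-oxygen bonds at once. The forecaster therefore expected a very high barrier.

On where the saddle point sits, the forecaster argued from the two sides. It reasoned that a secondary alcohol with a primary hydroperoxide and a primary alcohol with a secondary hydroperoxide should come out close in energy. With that and the symmetry of the swap, the forecaster expected a central transition state, with both oxygens about equally shared. At C9 it expected the bond to O6 and the bond to O7 to be stretched and of equal length, while it thought that both would remain bonding.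

Now we read the drawing ourselves. The reactant is `C[CH:4]([OH:7])[CH2:9][O:6]O` and the product is `C[CH:4]([O:6]O)[CH2:9][OH:7]`. In the reactant C4 carries the methyl group and the hydroxyl oxygen O7, and C9 carries O6 of the hydroperoxy group. In the product the two oxygens have changed places. C4-O6 forms and C9-O7 forms. C4-O7 breaks and C9-O6 breaks. The four reacting atoms, two carbons and two oxygens, make up a ring of four atoms at the transition state.

The RGD1 data set reports no path followed from this saddle point at a DFT level; it assigned the saddle point to this reaction with a trained classifier. The saddle point and the energies are the set's: electronic energies at B3LYP-D3/TZVP in the gas phase, each side as the set optimised it. Ours, at B3LYP-D3(BJ)/def2-SVP on the set's geometries, are the bond orders (Wiberg, IAO basis) and the IAO charges.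

We look at the geometry of that ring, where the calculation gives C4-O6 at 2.12 Å and C9-O7 at 1.87 Å and C4-O7 at 1.96 Å and C9-O6 at 1.98 Å at the transition state. Around C9 we can set the two oxygen contacts next to those at C4: C4-O6 at the transition state, 2.12 Å, is longer than C9-O7, 1.87 Å, and C4-O7 at the transition state, 1.96 Å, and C9-O6, 1.98 Å, are about the same. The bond orders are what we ask about next. For the two forming bonds, the bond order of C9-O7 at the transition state, 0.47, is larger than that of C4-O6, 0.29. For the two breaking bonds, the bond order of C4-O7 at the transition state, 0.40, is larger than that of C9-O6, 0.34. How far has each bond come, carbon by carbon? At C4, at the transition state, C4-O6 is less advanced than C4-O7. At C9, at the transition state, C9-O6 is further along than C9-O7. Over the whole ring, on average the four forming and breaking bonds stand at 51% of their change in bond order at the transition state.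

The charges tell us how the four atoms share the electrons in this picture. The calculation gives C4 with a charge of 0.13 e and C9 with a charge of -0.01 e. On the oxygens it gives O7 with a charge of -0.61 e and O6 with a charge of -0.40 e.

Now the energies. For the forward direction the calculation gives a barrier above the reactant that comes to 74.9 kcal/mol. Between the two sides it gives a reaction energy of 0.8 kcal/mol. For the way back it gives a reverse barrier above the product that comes to 74.1 kcal/mol.

That leaves us to go through the items one by one. On the height of the barrier: the blind forecast of 75.0 kcal/mol for the barrier lies 0.1 kcal/mol over the calculated value and counts as a hit. On the position of the saddle point: the blind forecast that the transition state would be central holds: the transition state is central. On the forming bond at C9: the blind forecast of 1.95 Å for C9-O7 at the transition state is 0.08 Å longer than the calculated value and counts as a hit. On the breaking bond at C9: the forecast of 1.95 Å for C9-O6 is 0.03 Å shorter than the calculated value and counts as a hit.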